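We put the step on the board: `O=[N+]([O-])c1cccc(/[CH:9]=[CH:3]/[CH2:6][B:7](F)F)c1>>O=[N+]([O-])c1cccc([C@@H:9]([CH:3]=[CH2:6])[B:7](F)F)c1`. On the left, B7 carries two fluorine atoms and sits on the methylene carbon C6, next to C3. C3 is double-bonded to C9, and C9 carries the ring with its nitro group. On the right, B7 sits on C9, next to the ring, and C3 and C6 make up a terminal vinyl group. So B7-C9 forms and B7-C6 breaks. C3-C9 drops to a single bond and C6-C3 rises to a double bond.

As drawn, from left to right, this step is a 1,3-borotropic shift of an allylboron compound.

The forecaster reasoned that the fluorine lone pairs would feed the empty boron orbital and that a bridging transition state would be less stabilized. It reasoned that benzylic C9 would spread developing positive or radical-like character into the ring, and it expected the nitro group to weaken that help. The forecaster judged that its estimate of the barrier should come from balancing these effects. It expected the reactant to enjoy conjugation between the double bond and the ring, and it expected the product to give that up for an isolated vinyl group. The forecaster concluded that the rearrangement would be uphill.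

Now we want numbers. What follows is electronic energy at ωB97M-V/def2-TZVP on geometries from B3LYP-D3(BJ)/def2-SVP in the gas phase wherever nothing else is named, with each barrier counted from the reactant at its lowest located minimum. For the climb itself, the calculation gives a 32.2 kcal/mol barrier in electronic energy above the reactant at its lowest located minimum at ωB97M-V/def2-TZVP//B3LYP-D3(BJ)/def2-SVP in the gas phase. The blind forecast of 24.0 kcal/mol for the barrier in electronic energy above the reactant at its lowest located minimum at ωB97M-V/def2-TZVP//B3LYP-D3(BJ)/def2-SVP in the gas phase came out 8.2 kcal/mol too low.

We can also start the count at the end of the path itself. That count yields a 31.6 kcal/mol barrier in electronic energy above the minimum at the reactant end of the path at ωB97M-V/def2-TZVP//B3LYP-D3(BJ)/def2-SVP in the gas phase.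

Next we keep the geometries and change the method. On the geometries optimised at B3LYP-D3(BJ)/def2-SVP, the saddle point's and those of the minima on both sides, the barrier in electronic energy above the reactant at its lowest located minimum in the gas phase comes to 32.9 kcal/mol at B3LYP-D3(BJ)/def2-SVP, 30.8 kcal/mol at M06-2X/def2-TZVP, 30.7 kcal/mol at PBE0-D3(BJ)/def2-TZVP, 32.4 kcal/mol at ωB97X-D/6-311+G(d,p) and 32.2 kcal/mol at ωB97M-V/def2-TZVP. We now take each method against the one that made the geometries. Going from B3LYP-D3(BJ)/def2-SVP to M06-2X/def2-TZVP//B3LYP-D3(BJ)/def2-SVP, in electronic energy in the gas phase, lowers the barrier, counted from the reactant at its lowest located minimum, by 2.1 kcal/mol, and going from B3LYP-D3(BJ)/def2-SVP to PBE0-D3(BJ)/def2-TZVP//B3LYP-D3(BJ)/def2-SVP, in electronic energy in the gas phase, lowers the barrier, counted from the reactant at its lowest located minimum, by 2.2 kcal/mol. Going from B3LYP-D3(BJ)/def2-SVP to ωB97X-D/6-311+G(d,p)//B3LYP-D3(BJ)/def2-SVP, in electronic energy in the gas phase, moves the barrier, counted from the reactant at its lowest located minimum, by 0.5 kcal/mol, which counts as about the same.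

Last, we surround the molecule with a continuum. Going from the gas phase to a conductor-like polarizable continuum model of acetonitrile at B3LYP-D3(BJ)/def2-SVP, in electronic energy, lowers the barrier, counted from the reactant at its lowest located minimum, by 1.8 kcal/mol, and going from the gas phase to the SMD (solvation model based on density) continuum model of acetonitrile at B3LYP-D3(BJ)/def2-SVP, in electronic energy, lowers the barrier, counted from the reactant at its lowest located minimum, by 1.6 kcal/mol. Going from the gas phase to the SMD (solvation model based on density) continuum model of toluene at B3LYP-D3(BJ)/def2-SVP, in electronic energy, moves the barrier, counted from the reactant at its lowest located minimum, by 0.6 kcal/mol, which counts as about the same.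

Where does the step lead? The path ends at a reaction energy of 5.2 kcal/mol in electronic energy between the minima at the two ends of the path at ωB97M-V/def2-TZVP//B3LYP-D3(BJ)/def2-SVP in the gas phase. We add a reaction energy of 6.8 kcal/mol in electronic energy between the minima at the two ends of the path at B3LYP-D3(BJ)/def2-SVP in the gas phase. We also note a reaction energy of 5.8 kcal/mol in electronic energy between the separate, relaxed molecules of the two sides at ωB97M-V/def2-TZVP//B3LYP-D3(BJ)/def2-SVP in the gas phase. The blind forecast of 4.0 kcal/mol for the reaction energy in electronic energy between the separate, relaxed molecules of the two sides at ωB97M-V/def2-TZVP//B3LYP-D3(BJ)/def2-SVP in the gas phase came out 1.8 kcal/mol too low, which counts as a hit.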